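I start at the reactant end of the path, with two partners and nothing changed yet. I write the step out in full: `CC(=O)/[CH:4]=[N+:5](\C)[CH2-:7].CNC(=O)[CH:3]=[CH2:6]>>CNC(=O)[C@@H:3]1[C@H:4](C(C)=O)[N:5](C)[CH2:7][CH2:6]1`. The step drawn here, read from left to right, is a 1,3-dipolar cycloaddition of an azomethine ylide to an alkene.

I take one partner, `CC(=O)/[CH:4]=[N+:5](\C)[CH2-:7]`. C4 carries the acetyl group and is drawn double to N5. N5 carries a methyl group and the positive charge. C7 is a methylene end with the negative charge, bonded to N5. I take the other partner, `CNC(=O)[CH:3]=[CH2:6]`. C3 carries the methylcarbamoyl group and is drawn double to C6, a methylene end.

Now I read the product, `CNC(=O)[C@@H:3]1[C@H:4](C(C)=O)[N:5](C)[CH2:7][CH2:6]1`. It holds a five-membered ring with one nitrogen. The ring runs C3, C4, N5, C7, C6 and back to C3. Two bonds form: C4-C3 and C7-C6. Each of them joins an atom of one partner to an atom of the other. C3-C6 drops to a single bond, and so does C4-N5. The methylcarbamoyl group stays on C3 and the acetyl group stays on C4. N5 keeps its methyl group and is the ring's nitrogen. That much I can read from the drawings. The rest needs the calculation, which has an endo transition state.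

I fix my terms now. By bond order is meant the Wiberg bond order in the IAO basis, by charge the IAO charge. Energies are given in electronic energy at B3LYP-D3(BJ)/def2-SVP in the gas phase and a barrier is counted from the complex of the two partners, unless something else is named.

Where does the transition state lie? The transition state is reached at 33% of the stretch of the path in which the bonds change. I look at C4-C3 and C7-C6. In the calculation, once 33% of the stretch of the path in which the bonds change lies behind, the electronic energy at B3LYP-D3(BJ)/def2-SVP in the gas phase has come to 4.8 kcal/mol above the complex of the two partners; C4-C3 measures 2.58 Å (bond order 0.19), C7-C6 measures 2.21 Å (0.36).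

How high is the climb to that point? The calculation gives a barrier that comes to 4.8 kcal/mol in electronic energy above the complex of the two partners at B3LYP-D3(BJ)/def2-SVP in the gas phase. Beside it stands a barrier that comes to 6.7 kcal/mol in electronic energy above the complex of the two partners at ωB97M-V/def2-TZVP//B3LYP-D3(BJ)/def2-SVP in the gas phase.

Is this transition state early or late? Early or late is judged here by the bond orders: on average the two forming bonds have come 27% of their way at the transition state (early under 40%, late over 60%), which makes it early; the place on the way, in per cent of the stretch, is a second measure.

Do the two new bonds change together or one after the other? Along the path C7-C6 changes before C4-C3. Where along the stretch is each bond half changed? C7-C6 is half changed at 42% of the stretch of the path in which the bonds change, and C4-C3 is half changed at 66% of that stretch. Along the path the bonds change in one stage.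

Then I return to C4-C3 and C7-C6. On the computed path, once 74% of the stretch of the path in which the bonds change lies behind, the electronic energy at B3LYP-D3(BJ)/def2-SVP in the gas phase has come to 12.9 kcal/mol below the complex of the two partners; C4-C3 measures 2.18 Å (bond order 0.55), C7-C6 measures 1.61 Å (0.92).

From the point at 74% of that stretch the energy has 20.1 kcal/mol yet to fall to the minimum at the product end of the path. Computed, this step has a reaction energy that comes to -33.0 kcal/mol in electronic energy between the minima at the two ends of the path at B3LYP-D3(BJ)/def2-SVP in the gas phase. For steps of this kind the more reliable ωB97M-V/def2-TZVP puts the reaction energy about 9 kcal/mol lower than B3LYP-D3(BJ)/def2-SVP does, which would make it about -42 kcal/mol for this step.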